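`N[C:1](C[CH:6]([NH2:8])[CH2:9]O)=[O:3]`

Six atoms make up the ring in which the bonds change at the saddle point: C1, O3, H8, N8, C6 and C9. The starting material is `N[C:1](=[O:3])C[CH:6]([NH2:8])[CH2:9]O`, a primary amide whose carbonyl carbon C1 is joined through a methylene group to C6. That carbon C6 carries the amine nitrogen N8 and the hydroxymethyl carbon C9.

Reading the product `[H]/[N:8]=[CH:6]/C[C:1](N)([OH:3])[CH2:9]O` against it shows what has to happen. The hydroxymethyl carbon leaves its old neighbour and moves to the carbonyl carbon: C6-C9 breaks and C9-C1 forms. The amine hands a hydrogen to the carbonyl oxygen: N8-H8 breaks and O3-H8 forms. Around these four events the drawn structures adjust. C6-N8 rises to a double bond, which leaves an imine. C1-O3 drops to a single bond, which leaves C1 with an amino group, a hydroxyl group and the newly arrived hydroxymethyl group.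

For somebody who plans a synthesis, a carbon-carbon bond is cut here and another is made in the same step, and the practical questions are plain ones. How high is the barrier for such a reshuffle? What does each method that was tried say about it? And where does the product end of the path lie against the reactant end?

A word on conventions is needed ahead of the energies: the level is B3LYP-D3(BJ)/def2-SVP in the gas phase and the energies are given in electronic energy, unless something else is named; a barrier is counted from the minimum at the reactant end of the path.

On the barriers, with the saddle point and the minima on both sides kept as optimised at B3LYP-D3(BJ)/def2-SVP, the barrier in electronic energy above the minimum at the reactant end of the path in the gas phase comes to 74.2 kcal/mol at B3LYP-D3(BJ)/def2-SVP, 76.1 kcal/mol at B3LYP/def2-SVP and 80.1 kcal/mol at M06-2X/def2-TZVP.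

The reaction energies come next, in the same order of levels. At the level of the geometries the step has a reaction energy in electronic energy between the minima at the two ends of the path at B3LYP-D3(BJ)/def2-SVP in the gas phase that comes to 27.9 kcal/mol. The single points with the second method yield a reaction energy in electronic energy between the minima at the two ends of the path at B3LYP/def2-SVP//B3LYP-D3(BJ)/def2-SVP in the gas phase that comes to 28.5 kcal/mol. With the third method the calculation arrives at a reaction energy in electronic energy between the minima at the two ends of the path at M06-2X/def2-TZVP//B3LYP-D3(BJ)/def2-SVP in the gas phase that comes to 24.4 kcal/mol.

What remains is how each of the other two barriers stands against that of the geometries' own level. For the second method, in electronic energy in the gas phase, the change from B3LYP-D3(BJ)/def2-SVP to B3LYP/def2-SVP//B3LYP-D3(BJ)/def2-SVP raises the barrier, counted from the minimum at the reactant end of the path, by 1.9 kcal/mol. For the third, in electronic energy in the gas phase, the change from B3LYP-D3(BJ)/def2-SVP to M06-2X/def2-TZVP//B3LYP-D3(BJ)/def2-SVP raises the barrier, counted from the minimum at the reactant end of the path, by 5.9 kcal/mol.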